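The forecaster could see the structures, the bonds that change, the level of theory and the medium, and it could see no number of the calculation. The step as drawn is `c1ccc([C:8]#[N+:7][S-:3])cc1.CC(=O)OCC[C:6]#[CH:5]>>CC(=O)OCC[c:6]1[s:3][n:7][c:8](-c2ccccc2)[cH:5]1`. The step drawn here, read from left to right, is a 1,3-dipolar cycloaddition of a nitrile sulfide to an alkyne. Partner A is `[S-:3][N+:7]#[C:8]c1ccccc1`, which bears S3, N7 and C8, and partner B is `[CH:5]#[C:6]CCOC(C)=O`, which bears C5 and C6.

In partner A, S3 is bonded to N7, N7 is triply bonded to C8, and C8 carries the phenyl ring. S3 bears a formal negative charge and N7 a formal positive one, so partner A is neutral overall. In partner B, C5 is the terminal carbon of the triple bond and bears a hydrogen, while C6 carries a chain of two methylene groups that ends in the ester group. Two bonds form, C8-C5 and S3-C6. The terminal carbon thus ends up bonded to the carbon with the phenyl ring, and the chain-bearing carbon ends up bonded to sulfur. The product holds a five-membered ring of three carbons, one nitrogen and one sulfur, with the phenyl ring and the ester-bearing chain as its substituents.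

The forecaster judged partner A a very reactive dipole, with a negative charge loosely held on sulfur. The forecaster assumed that partner B would act as an ordinary, unactivated alkyne. It reasoned that the phenyl group on C8 should only slightly temper the reactivity of the dipole. The forecaster concluded that this reactivity should decide the estimate of the barrier above the complex of the two partners. The forecaster expected a strongly exothermic step. It inferred that such a step should reach its transition state early, with the partners still apart. The forecaster reasoned that the two forming bonds should be quite unequal. The forecaster argued that the carbon-carbon bond should be shorter, on the mistaken premise that the carbon end of the dipole is the stronger nucleophile; in a nitrile sulfide the nucleophilic end is the sulfur. The forecaster reasoned that the sulfur-carbon bond should stay longer because a large, diffuse atom would form an inherently long bond.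

Now to the saddle point itself. The path runs in one stage, and the transition state has a single imaginary frequency of 430i cm-1. C8-C5 makes up 81% of the stretching of the two forming bonds in the imaginary mode, and S3-C6 makes up 19% of the stretching of the two forming bonds in the imaginary mode.

The optimised saddle point has a C8-C5 distance of 2.18 Å at the transition state. The forecast of 2.20 Å for C8-C5 came out 0.02 Å too long, which counts as a hit. At the sulfur end the structure has an S3-C6 distance of 2.82 Å; on that length, the forecast of 2.55 Å for S3-C6 came out 0.27 Å too short. The finished ring has a C8-C5 distance of 1.44 Å at the product end of the path and an S3-C6 distance of 1.74 Å.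

The bond orders are of Wiberg's kind, in the IAO basis and the charges are IAO charges, at B3LYP-D3(BJ)/def2-SVP. How far have the bonds come at the saddle point? The forming bonds carry a bond order of 0.28 for C8-C5 at the transition state and a bond order of 0.22 for S3-C6. Of the two triple bonds of the partners, the structure keeps a bond order of 2.16 for C8-N7 and a bond order of 2.58 for C5-C6. C8-C5 stands at 23% of its change in bond order, and S3-C6 stands at 18% of its change in bond order. The two forming bonds have made 21% of their change in bond order on average; the blind forecast that the transition state would be early holds: the saddle point is early.

Charge is the next question. For the sulfur atom the path has a charge of -0.12 e on S3 at the reactant end of the path and a charge of -0.02 e on S3 at the transition state. For the carbon end of partner A it has a charge of 0.13 e on C8 at the reactant end of the path and a charge of 0.14 e on C8 at the transition state. Across each partner as a whole the saddle point shows a net charge of 0.01 e on partner A at the transition state and a net charge of -0.01 e on partner B at the transition state.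

Energies are given in electronic energy at ωB97M-V/def2-TZVP//B3LYP-D3(BJ)/def2-SVP in the gas phase and a barrier is counted from the complex of the two partners, unless something else is named. The frontier orbitals come next. Partner A has the HOMO of partner A at -5.7 eV at B3LYP-D3(BJ)/def2-SVP and the LUMO of partner A at -1.9 eV at B3LYP-D3(BJ)/def2-SVP. Partner B has the HOMO of partner B at -7.4 eV at B3LYP-D3(BJ)/def2-SVP and the LUMO of partner B at 0.3 eV at B3LYP-D3(BJ)/def2-SVP. The gap from the HOMO of partner A to the LUMO of partner B at B3LYP-D3(BJ)/def2-SVP, 6.0 eV, is larger than the gap from the HOMO of partner B to the LUMO of partner A at B3LYP-D3(BJ)/def2-SVP, 5.4 eV.

Distortion is the next thing to compare between the partners. The electronic distortion energy of partner A at B3LYP-D3(BJ)/def2-SVP in the gas phase, 16.4 kcal/mol, is larger than that of partner B, 10.5 kcal/mol. Against this stands an electronic interaction energy of -21.5 kcal/mol between the two distorted partners at the transition state at B3LYP-D3(BJ)/def2-SVP in the gas phase. The 16.4 kcal/mol of electronic energy to distort partner A, the 10.5 kcal/mol of electronic energy to distort partner B and the electronic interaction energy of -21.5 kcal/mol between them add up to the barrier of 5.4 kcal/mol in electronic energy above the separated molecules at B3LYP-D3(BJ)/def2-SVP in the gas phase. The path as a whole carries a -78.9 kcal/mol reaction energy in electronic energy between the minima at the two ends of the path at ωB97M-V/def2-TZVP//B3LYP-D3(BJ)/def2-SVP in the gas phase. For the height of the saddle point, the calculation gives a barrier that comes to 19.0 kcal/mol in electronic energy above the complex of the two partners at ωB97M-V/def2-TZVP//B3LYP-D3(BJ)/def2-SVP in the gas phase. The blind forecast of 11.0 kcal/mol for the barrier in electronic energy above the complex of the two partners at ωB97M-V/def2-TZVP//B3LYP-D3(BJ)/def2-SVP in the gas phase came out 8.0 kcal/mol too low.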